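What could the forecaster see, and what was hidden from it? It could see the structures, the level, the medium and the list of bonds that change, and it could see no number of the calculation. The reader needs the same starting point, so here is the reaction as drawn: `[CH-:1]=[NH2+:9].CNC(C)/C=[CH:2]/C>>CNC(C)/C=[C:2](/C)[CH2:1][NH2:9]`. In this drawing partner A is `[CH-:1]=[NH2+:9]`, which bears C1 and N9, and partner B is `C/[CH:2]=C/C(C)NC`, which bears C2 and H2. C1 is doubly bonded to N9. C2 is a doubly bonded carbon that carries H2 and a methyl group. The labels say what must happen: C1-H2 and C1-C2 form, C2-H2 breaks and C1-N9 drops to a single bond.

What could be reasoned from that alone? The forecaster reasoned that C1 was a carbene-like carbon with a lone pair and an empty orbital. It argued that donation from N9 should make this carbon sluggish. It reasoned that rehybridising C1 would partly decouple the nitrogen lone pair, and it judged that this would add to the cost. The forecaster judged the vinylic C2-H2 bond to be strong, and it mistakenly thought the hydrogen too little hydridic to suit a nucleophilic carbene, which in fact prefers an acidic hydrogen to a hydridic one. The forecaster expected both costs to weigh on the barrier. It pictured H2 bridging C1 and C2. It expected C2-H2 to be clearly stretched at the saddle point, and it thought the carbon-carbon bond would close as the hydrogen finished its transfer. The forecaster concluded that the transition state would lie midway along the path, with the breaking of C2-H2 advanced and the closing of C1-C2 still to come.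

Each of those claims needs a test, and the first question is a plain one. How many stages does the path have? The path runs in one stage.

How high is the climb? The terms have to be fixed before any height means anything: unless something else is named, an energy here is an electronic energy at ωB97M-V/def2-TZVP on geometries from B3LYP-D3(BJ)/def2-SVP in the gas phase, and a barrier is counted from the complex of the two partners. Keeping the structures of the saddle point and of the minima on both sides as B3LYP-D3(BJ)/def2-SVP gave them, the barrier in electronic energy above the complex of the two partners in the gas phase is 20.8 kcal/mol at B3LYP-D3(BJ)/def2-SVP, 26.4 kcal/mol at M06-2X/def2-TZVP and 27.5 kcal/mol at ωB97M-V/def2-TZVP. The blind forecast of 32.0 kcal/mol for the barrier in electronic energy above the complex of the two partners at ωB97M-V/def2-TZVP//B3LYP-D3(BJ)/def2-SVP in the gas phase lies 4.5 kcal/mol over the calculated value.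

Who pays for that climb? The electronic distortion energy of partner A at B3LYP-D3(BJ)/def2-SVP in the gas phase, 5.1 kcal/mol, is smaller than that of partner B, 28.8 kcal/mol, and the two distorted partners meet with an electronic interaction energy of -13.2 kcal/mol between the two distorted partners at the transition state at B3LYP-D3(BJ)/def2-SVP in the gas phase. What do the frontier orbitals of the separate partners offer? The gap from the HOMO of partner B to the LUMO of partner A at B3LYP-D3(BJ)/def2-SVP, 5.5 eV, is smaller than the gap from the HOMO of partner A to the LUMO of partner B at B3LYP-D3(BJ)/def2-SVP, 5.9 eV. And what waits at the far end? The step as a whole carries a reaction energy of -53.7 kcal/mol in electronic energy between the minima at the two ends of the path at ωB97M-V/def2-TZVP//B3LYP-D3(BJ)/def2-SVP in the gas phase.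

Energies say nothing yet about the shape of the saddle point, so the distances come next, one contact at a time. The new carbon-hydrogen contact has a C1-H2 distance of 1.22 Å at the transition state, and the path ends with a C1-H2 distance of 1.10 Å at the product end of the path. The carbon-carbon contact ends with a C1-C2 distance of 1.52 Å, and the saddle point has a C1-C2 distance of 2.23 Å at the transition state. The forecast of 2.25 Å for C1-C2 is 0.02 Å longer than the calculated value and counts as a hit. The contact that must break starts with a C2-H2 distance of 1.10 Å at the reactant end of the path, and the saddle point has a C2-H2 distance of 1.43 Å at the transition state. The forecast of 1.32 Å for C2-H2 is 0.11 Å shorter than the calculated value.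

Can distances of different bonds be compared fairly? A common measure is needed, and its terms come first: the bond orders are of Wiberg's kind, in the IAO basis and the charges are IAO charges, at B3LYP-D3(BJ)/def2-SVP. The optimised structure of the saddle point has a C1-H2 bond order of 0.62 at the transition state, a C1-C2 bond order of 0.49 and a C2-H2 bond order of 0.31. The link drawn double in partner A carries a C1-N9 bond order of 1.35. What do these orders mean as progress from one end of the path to the other? C1-H2 has made 65% of its change in bond order and C2-H2 has made 66% of its change in bond order, while C1-C2 has made 49% of its change in bond order. The three forming and breaking bonds have made 60% of their change in bond order on average, with a synchronicity of 0.91 at the transition state.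

One question remains: where on the path does the saddle point lie? The blind forecast that the transition state would be central holds: the transition state is central.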